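Start with the groups on the reacting atoms, as you can read them off the drawing: `O=[C:6]=[C:3](F)F.C[Si](C)(C)[C:5]#[C:9]C(F)(F)F>>C[Si](C)(C)[C:5]1=[C:9](C(F)(F)F)[C:3](F)(F)[C:6]1=O`. What sits where? C6 carries the oxygen, and its neighbour C3 carries two fluorines. C5 carries the trimethylsilyl group, and C9, at the other end of the triple bond, carries the trifluoromethyl group.

What has to change? C3-C9 forms, and C6-C5 forms. C3-C6 drops to a single bond, while C5-C9 is drawn triple on the left and double on the right. The product holds a four-membered ring. The step drawn here, read from left to right, is a [2+2] cycloaddition of a ketene with an alkyne to a cyclobutenone.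

Where were the structures found? The saddle point and the minima on both sides were optimised at B3LYP-D3(BJ)/def2-SVP, and every other level here is a single point on those structures. What follows is electronic energy at B3LYP-D3(BJ)/def2-SVP in the gas phase, with each barrier counted from the complex of the two partners, wherever nothing else is named. That leaves you two open questions. What does each change of level do to the barrier? And what barrier does each level give?

Take the dispersion term on its own: at B3LYP-D3(BJ)/def2-SVP, in electronic energy, the D3(BJ) dispersion term lowers the barrier, counted from the complex of the two partners, by 1.9 kcal/mol. Now swap only the basis set: in electronic energy in the gas phase, the change from B3LYP-D3(BJ)/def2-SVP to B3LYP-D3(BJ)/6-31G(d)//B3LYP-D3(BJ)/def2-SVP lowers the barrier, counted from the complex of the two partners, by 1.5 kcal/mol. Another functional with another basis set comes next: in electronic energy in the gas phase, the change from B3LYP-D3(BJ)/def2-SVP to M06-2X/6-311+G(d,p)//B3LYP-D3(BJ)/def2-SVP raises the barrier, counted from the complex of the two partners, by 1.6 kcal/mol. Then try a third functional on the original basis set: in electronic energy in the gas phase, the change from B3LYP-D3(BJ)/def2-SVP to PBE0-D3(BJ)/def2-SVP//B3LYP-D3(BJ)/def2-SVP lowers the barrier, counted from the complex of the two partners, by 3.3 kcal/mol. Stay with that functional and swap the basis set again: in electronic energy in the gas phase, the change from B3LYP-D3(BJ)/def2-SVP to PBE0-D3(BJ)/def2-TZVP//B3LYP-D3(BJ)/def2-SVP lowers the barrier, counted from the complex of the two partners, by 3.9 kcal/mol.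

And the barriers themselves, in that same order of levels? Keeping the structures of the saddle point and of the minima on both sides as B3LYP-D3(BJ)/def2-SVP gave them, the barrier in electronic energy above the complex of the two partners in the gas phase is 10.5 kcal/mol at B3LYP-D3(BJ)/def2-SVP, 12.4 kcal/mol at B3LYP/def2-SVP, 9.0 kcal/mol at B3LYP-D3(BJ)/6-31G(d), 12.1 kcal/mol at M06-2X/6-311+G(d,p), 7.2 kcal/mol at PBE0-D3(BJ)/def2-SVP and 6.6 kcal/mol at PBE0-D3(BJ)/def2-TZVP.

Now the reaction energies, in the same order. The calculation's list opens with a reaction energy that comes to -61.8 kcal/mol between the minima at the two ends of the path, in electronic energy at B3LYP-D3(BJ)/def2-SVP in the gas phase. Beside it goes a reaction energy that comes to -60.6 kcal/mol between the minima at the two ends of the path, in electronic energy at B3LYP/def2-SVP//B3LYP-D3(BJ)/def2-SVP in the gas phase. Then comes a reaction energy that comes to -63.2 kcal/mol between the minima at the two ends of the path, in electronic energy at B3LYP-D3(BJ)/6-31G(d)//B3LYP-D3(BJ)/def2-SVP in the gas phase. The next entry is a reaction energy that comes to -61.6 kcal/mol between the minima at the two ends of the path, in electronic energy at M06-2X/6-311+G(d,p)//B3LYP-D3(BJ)/def2-SVP in the gas phase. Then you meet a reaction energy that comes to -71.9 kcal/mol between the minima at the two ends of the path, in electronic energy at PBE0-D3(BJ)/def2-SVP//B3LYP-D3(BJ)/def2-SVP in the gas phase. The list closes with a reaction energy that comes to -67.9 kcal/mol between the minima at the two ends of the path, in electronic energy at PBE0-D3(BJ)/def2-TZVP//B3LYP-D3(BJ)/def2-SVP in the gas phase.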